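The problem as set: the amide `C#CC(N)=O` and the aldehyde `CCC=O` combine to the single product `CCC=C=C(N)OC=O`, written with labels as `N[C:5](=[O:6])[C:2]#[CH:1].C[CH2:8][CH:4]=O>>C[CH2:8][CH:1]=[C:2]=[C:5](N)[O:6][CH:4]=O`. How high is the barrier, and what is the reaction energy? The energies are electronic energies at B3LYP-D3/TZVP in the gas phase, each side as the set optimised it, each molecule on its own: the energies and the saddle point come from the RGD1 data set, which assigned the saddle point to this reaction with a trained classifier and reports no path followed from it at a DFT level. Ours are the bond orders (Wiberg, IAO basis) and the IAO charges, at B3LYP-D3(BJ)/def2-SVP on the set's geometries.

The solution begins with the drawn structures. In the aldehyde, C8 is the methylene carbon next to the aldehyde carbon C4. In the product these two are no longer bonded. C8-C4 breaks, C8-C1 forms at the terminal alkyne carbon, and C4-O6 forms at the amide oxygen. C5-O6 drops to a single bond, C1-C2 drops from a triple to a double bond, and C5-C2 rises to a double bond. The product is therefore an allene with C2 in the middle, and C4 has become a formate carbon. The reacting atoms C4, O6, C5, C2, C1 and C8 form a ring of six atoms at the transition state.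

How costly should such a ring be? The forecaster reasoned that an alkyl carbon is a poor group to hand between two centres. It reasoned that the bond to be given up is a strong, unactivated single bond whose stretching the two partial bonds would hardly repay, so a very high barrier was expected. The forecaster thought the amino group on C5 would make the oxygen nucleophilic and that the aldehyde carbon would accept it readily. The new carbon-oxygen contact was therefore expected to be the tighter one, with the carbon-carbon contact expected to be longer.

The computed saddle point has 2.10 Å for C8-C1 and 1.77 Å for C4-O6 and 2.13 Å for C8-C4 at the transition state. For the carbon-carbon contact, the forecast of 2.18 Å for C8-C1 is 0.08 Å longer than the calculated value and counts as a hit. The forecast of 1.95 Å for C4-O6 is 0.18 Å longer than the calculated value. On how far the two new bonds have come: C4-O6 and C8-C1 are about equally far along at the transition state.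

Now the energies. The calculation finds a 78.8 kcal/mol barrier above the separate reactants. On that height, the blind forecast of 62.0 kcal/mol for the barrier lies 16.8 kcal/mol under the calculated value. Between the two sides there is a reaction energy of -6.7 kcal/mol. The way back has an 85.5 kcal/mol reverse barrier above the product.

The answer: a barrier of 78.8 kcal/mol above the separate reactants at B3LYP-D3/TZVP; a reaction energy of -6.7 kcal/mol at B3LYP-D3/TZVP.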